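`N#CC[C:9](CC#N)=[S+:4][O-:1].c1coc([C:3]#[CH:5])n1>>N#CC[C:9]1(CC#N)[S:4][O:1][CH:5]=[C:3]1c1ncco1`

`[CH2:9]=[S+:4][O-:1].c1coc([C:3]#[CH:5])n1>>c1coc([C:3]2=[CH:5][O:1][S:4][CH2:9]2)n1`

Taken from left to right as drawn, the one reaction is a 1,3-dipolar cycloaddition of a sulfine (a thiocarbonyl oxide) to an alkyne and so is the other.

The single change between the two structures stands on C9: the cyanomethyl member bears two cyanomethyl groups there, the hydrogen member two hydrogen atoms. On the left-hand side of each member stand two separate molecules. One is the sulfine, an open chain of three atoms in which C9 is double-bonded to S4 and S4 is bonded to O1, with a formal positive charge on S4 and a formal negative charge on O1. The other is the same alkyne in both members: C3 and C5 share a triple bond, C5 carries a hydrogen atom, and C3 carries a five-membered oxazole ring. On the right-hand side of each member stands one molecule, with a new five-membered ring that runs C9, S4, O1, C5, C3 and back to C9. It holds two bonds that the left-hand side lacks: C9-C3 forms and O1-C5 forms. C9-S4 drops to a single bond, C3-C5 drops to a double bond, and the two formal charges are gone. No bond breaks as drawn. The changed group sits directly on an atom whose bonds change, on both sides: on the left on C9 of the double bond to S4, on the right on C9 as a ring carbon between S4 and C3. Within each cyanomethyl group, a methylene carbon is attached to C9, and the cyano group stands on that methylene carbon, one atom off C9.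

Neither the kind of energy nor the level changes: each number is an electronic reaction energy at B3LYP-D3(BJ)/def2-SVP; reaction energies are ranked with their signs, the more negative being the lower, and not ranked at 1.0 kcal/mol or less apart; for both members the reaction energy is taken between the separate, relaxed molecules of the two sides, right-hand side less left-hand side; the four numbers rest on the structures optimised in the gas phase. The reaction energies in the gas phase are -73.6 kcal/mol (the cyanomethyl member) and -72.2 kcal/mol (the hydrogen member); the difference comes to 1.4 kcal/mol, and the lower value belongs to the cyanomethyl member. The cyanomethyl member's reaction energy in a conductor-like polarizable continuum model of toluene amounts to -70.1 kcal/mol, the hydrogen member's to -69.6 kcal/mol: a difference of 0.5 kcal/mol, too close to call. The hydrogen member's reaction energy less the cyanomethyl member's equals the energy of an exchange on paper, in which the hydrogen member's reaction runs forwards and the cyanomethyl member's backwards. The shifts from the gas phase to the conductor-like model of toluene are +3.5 kcal/mol (the cyanomethyl member) and +2.6 kcal/mol (the hydrogen member); with its sign, the difference is +1.4 kcal/mol before and +0.5 kcal/mol after the change, 0.9 kcal/mol apart. The count for this class covers 566 pairs built from 461 reactions: the median sizes are 2.5 kcal/mol for the shift of a reaction energy and 0.3 kcal/mol for the change of a difference; in eight pairs out of ten the change stays at 0.5 kcal/mol or less; a lower member can be named in the gas phase in 435 pairs: in the conductor-like model of toluene the same member is lower in 422, the other in none, and the call is too close in 13; that count includes this pair. For one more pair from the class, estimate the difference in the conductor-like model of toluene by the one in the gas phase; eight times out of ten the two lie within 0.5 kcal/mol; of the 435 ranked pairs the ranking survives in 422; for a single reaction energy the median shift is 2.5 kcal/mol, two times the difference's 0.3 kcal/mol or more; the accuracy of the continuum model is not what these counts test. Carried over unchanged, this pair's difference would be off by 0.9 kcal/mol, outside the 0.5 kcal/mol allowed; in the gas phase the lower reaction energy belongs to the cyanomethyl member; in the conductor-like model of toluene the call is too close.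

How often such an estimate holds was counted on some computed cases of the class; for further cases it may hold less often.

The def2-SVP basis is too small for the bonds of oxidised sulfur. The gas-phase reaction energies are better taken from ωB97M-V/def2-TZVP, which on the same geometries gives -61.5 kcal/mol for the cyanomethyl member and -58.6 kcal/mol for the hydrogen member. In toluene, by the same solvent shifts as above, they become -58.0 kcal/mol for the cyanomethyl member and -56.0 kcal/mol for the hydrogen member, so there the cyanomethyl member has the lower reaction energy.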